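`COC[C:5](=[O:6])[C:1]1=[C:3]([CH3:4])CCC1`

The carbonyl carbon C5 carries a methoxymethyl group and O6, and it is bonded to C1 of a five-membered ring. C1 is double-bonded to C3, and C3 carries the methyl carbon C4, which holds H4. The step as drawn is `COC[C:5](=[O:6])[C:1]1=[C:3]([CH3:4])CCC1>>COC/[C:5]([OH:6])=[C:1]1\CCC[C:3]1=[CH2:4]`. H4 moves from C4 to O6, so H4-C4 breaks and H4-O6 forms. In the same step C4-C3 rises to a double bond, C1-C5 rises to a double bond, C3-C1 drops to a single bond and C5-O6 drops to a single bond. As drawn, from left to right, this step is a [1,5] sigmatropic shift of hydrogen from a methyl group, cis to the carbonyl group, to the oxygen of an enone or enal, giving a dienol.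

The forecaster mistook the methyl, which is allylic, for an unactivated one, and reasoned that breaking a carbon-hydrogen bond there would be costly. It argued that no base would be on hand to assist the transfer. The product was expected to lie above the ketone, since the dienol would lose the strong carbon-oxygen double bond and gain only conjugation and an exocyclic alkene.

Which number does a chemist quote as the barrier? The saddle point is one structure, yet the figure attached to it depends on the kind of energy and on the starting point of the count. To put figures on the step, energies are given in electronic energy at ωB97M-V/def2-TZVP//B3LYP-D3(BJ)/def2-SVP in the gas phase and a barrier is counted from the reactant at its lowest located minimum, unless something else is named.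

Start with the bare electronic energy, where the calculation finds a barrier that comes to 32.0 kcal/mol above the reactant at its lowest located minimum, in electronic energy at ωB97M-V/def2-TZVP//B3LYP-D3(BJ)/def2-SVP in the gas phase. The blind forecast of 42.0 kcal/mol for the barrier in electronic energy above the reactant at its lowest located minimum at ωB97M-V/def2-TZVP//B3LYP-D3(BJ)/def2-SVP in the gas phase was 10.0 kcal/mol too high.

With zero-point energy included, the step shows a barrier that comes to 29.2 kcal/mol above the reactant at its lowest located minimum, in electronic energy with zero-point energy at ωB97M-V/def2-TZVP//B3LYP-D3(BJ)/def2-SVP in the gas phase. The enthalpy of activation is the heat that must go in to bring one mole of reactant up to the saddle point at constant pressure. Enthalpy gives the step a barrier that comes to 28.5 kcal/mol above the reactant at its lowest located minimum, in enthalpy at ωB97M-V/def2-TZVP//B3LYP-D3(BJ)/def2-SVP in the gas phase. Next comes free energy with harmonic vibrations, and there the step has a barrier that comes to 30.6 kcal/mol above the reactant at its lowest located minimum, in free energy (harmonic, 1 atm) at ωB97M-V/def2-TZVP//B3LYP-D3(BJ)/def2-SVP in the gas phase. Handling the low modes by the Grimme treatment yields a barrier that comes to 30.1 kcal/mol above the reactant at its lowest located minimum, in free energy (low modes after Grimme, 1 atm) at ωB97M-V/def2-TZVP//B3LYP-D3(BJ)/def2-SVP in the gas phase.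

Now the standard state. The harmonic free energy on the molar scale shows a barrier that comes to 30.6 kcal/mol above the reactant at its lowest located minimum, in free energy (harmonic, 1 M) at ωB97M-V/def2-TZVP//B3LYP-D3(BJ)/def2-SVP in the gas phase. The low-mode treatment on that scale shows a barrier that comes to 30.1 kcal/mol above the reactant at its lowest located minimum, in free energy (low modes after Grimme, 1 M) at ωB97M-V/def2-TZVP//B3LYP-D3(BJ)/def2-SVP in the gas phase.

So far the count has run from the reactant at its lowest located minimum. The path has a starting point of its own, its minimum at the reactant end. From that minimum the calculation shows a barrier that comes to 32.0 kcal/mol above the minimum at the reactant end of the path, in electronic energy at ωB97M-V/def2-TZVP//B3LYP-D3(BJ)/def2-SVP in the gas phase.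

Where the step leads comes at the end. The path has a reaction energy of 12.8 kcal/mol between the minima at the two ends of the path, in electronic energy at ωB97M-V/def2-TZVP//B3LYP-D3(BJ)/def2-SVP in the gas phase. The calculation also has a reaction energy of 13.3 kcal/mol between the minima at the two ends of the path, in electronic energy at B3LYP-D3(BJ)/def2-SVP in the gas phase. The step has a reaction energy of 11.7 kcal/mol between the reactant and the product, each at its lowest located minimum, in electronic energy at ωB97M-V/def2-TZVP//B3LYP-D3(BJ)/def2-SVP in the gas phase. The blind forecast of 12.0 kcal/mol for the reaction energy in electronic energy between the reactant and the product, each at its lowest located minimum at ωB97M-V/def2-TZVP//B3LYP-D3(BJ)/def2-SVP in the gas phase was 0.3 kcal/mol too high, which counts as a hit.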